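`[CH2:7]=[N+:6]=[N-:2].COC(=O)c1ccc([C:1]#[C:8]C)cc1`

When the group on C1 changes across four alkynes, what else moves along with the barrier of their cycloaddition with diazomethane?

Start from one member as drawn, the 4-(methoxycarbonyl)phenyl member: `[CH2:7]=[N+:6]=[N-:2].COC(=O)c1ccc([C:1]#[C:8]C)cc1>>COC(=O)c1ccc([C:1]2=[C:8](C)[CH2:7][N:6]=[N:2]2)cc1`. Diazomethane, `[CH2:7]=[N+:6]=[N-:2]`, is the partner in all four. Its carbon end is C7, its central nitrogen N6 and its terminal nitrogen N2. The alkyne here is `C[C:8]#[C:1]c1ccc(C(=O)OC)cc1`, where C1 carries the aryl ring and C8 carries the methyl group. Two bonds form, C7-C8 and N2-C1, and they tie both ends of diazomethane to the two alkyne carbons. The reacting atoms therefore close a ring of five: C1, C8, C7, N6 and N2. In the same step C7-N6 drops to a single bond, and C8-C1 goes from triple as drawn to double. The product is `COC(=O)c1ccc([C:1]2=[C:8](C)[CH2:7][N:6]=[N:2]2)cc1`, with the aryl ring on C1, the methyl group on C8, a methylene at C7, and N2 and N6 joined by a double bond. N2-C1 is the new bond at the aryl-bearing carbon, and C7-C8 is the new bond at the methyl-bearing carbon. All four members are drawn with this connectivity, and the labels carry over unchanged.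

Now the other three alkynes. The 4-acetylphenyl member brings `C[C:8]#[C:1]c1ccc(C(C)=O)cc1`, the 3-nitrophenyl member brings `C[C:8]#[C:1]c1cccc([N+](=O)[O-])c1`, and the 4-nitrophenyl member brings `C[C:8]#[C:1]c1ccc([N+](=O)[O-])cc1`. The skeleton is shared: methyl group, triple bond, benzene ring. The varied group touches no reacting atom. C1 is bonded to a ring carbon, and the group hangs on another ring carbon. Ring size sorts nothing here, with five reacting atoms in the ring every time.

There are two useful ways to sort them. By the group: the ester group and the acetyl group both attach to the ring through a carbonyl carbon, and the two nitro groups attach through nitrogen. By place: the 4-(methoxycarbonyl)phenyl, 4-acetylphenyl and 4-nitrophenyl members have the group para to the ring carbon on C1, and the 3-nitrophenyl member has it meta. The two members with a nitro group differ only in that place. The two members with a carbonyl group differ only in what stands on the carbonyl: a methoxy group or a methyl group. Two things to settle, then. Does either sorting show up in the barriers? And which other quantity, if any, moves with them?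

Now the energies: here the level is ωB97M-V/def2-TZVP//B3LYP-D3(BJ)/def2-SVP in the gas phase, energies are told in electronic energy and a barrier is measured from the complex of the two partners, save where something else is named. How high is the climb for each member? In rising order of the barrier in electronic energy above the complex of the two partners at ωB97M-V/def2-TZVP//B3LYP-D3(BJ)/def2-SVP in the gas phase: the 3-nitrophenyl member, 21.3 kcal/mol, and the 4-nitrophenyl member, 21.3 kcal/mol, and the 4-(methoxycarbonyl)phenyl member, 22.2 kcal/mol, and the 4-acetylphenyl member, 22.2 kcal/mol, about the same. The calculation leaves a range of 0.9 kcal/mol between the lowest and the highest value of the barrier in electronic energy above the complex of the two partners at ωB97M-V/def2-TZVP//B3LYP-D3(BJ)/def2-SVP in the gas phase in the series.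

Next quantity, taken from the far end of the path: how much energy does the whole step release in each member? In rising order of the reaction energy in electronic energy between the minima at the two ends of the path at ωB97M-V/def2-TZVP//B3LYP-D3(BJ)/def2-SVP in the gas phase: the 3-nitrophenyl member, -51.6 kcal/mol, and the 4-nitrophenyl member, -51.5 kcal/mol, and the 4-acetylphenyl member, -51.4 kcal/mol, and the 4-(methoxycarbonyl)phenyl member, -51.3 kcal/mol, about the same.

On to the bonds themselves, where the bond orders are of Wiberg's kind, in the IAO basis and the charges are IAO charges, at B3LYP-D3(BJ)/def2-SVP. Where on the path does the saddle point stand? The transition state is early in all four members. How much of the bond-order change in the two new bonds is done by then? For the members with a carbonyl group, the two forming bonds have made 25% of their change in bond order on average at the transition state of the 4-(methoxycarbonyl)phenyl member, and the two forming bonds have made 25% of their change in bond order on average at the transition state of the 4-acetylphenyl member. For the members with a nitro group, the two forming bonds have made 26% of their change in bond order on average at the transition state of the 3-nitrophenyl member, and the two forming bonds have made 25% of their change in bond order on average at the transition state of the 4-nitrophenyl member.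

That mean hides the split between the two bonds. Which of the two new bonds has come further? At the transition state of the 4-(methoxycarbonyl)phenyl member, C7-C8 is further along than N2-C1, and at the transition state of the 4-acetylphenyl member, C7-C8 is further along than N2-C1. Turning to the nitro groups, C7-C8 is further along than N2-C1 at the transition state of the 3-nitrophenyl member, and at the transition state of the 4-nitrophenyl member, N2-C1 is less advanced than C7-C8.

How evenly do the two bonds change, member by member? The members with a carbonyl group come with a synchronicity of 0.68 at the transition state of the 4-(methoxycarbonyl)phenyl member and a synchronicity of 0.68 at the transition state of the 4-acetylphenyl member. The members with a nitro group come with a synchronicity of 0.69 at the transition state of the 3-nitrophenyl member and a synchronicity of 0.65 at the transition state of the 4-nitrophenyl member.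

A plain distance comes next, the gap that still has to close at the aryl-bearing carbon. How wide is it in each member? The calculation has N2-C1 at 2.50 Å at the transition state of the 4-(methoxycarbonyl)phenyl member and N2-C1 at 2.51 Å at the transition state of the 4-acetylphenyl member for the carbonyl groups. For the nitro groups it has N2-C1 at 2.48 Å at the transition state of the 3-nitrophenyl member and N2-C1 at 2.53 Å at the transition state of the 4-nitrophenyl member.

Then the charges, one atom at a time, with the members as the contrast. C1 is bonded directly to the ring that carries the varied group, so that atom comes up for comparison. With a carbonyl group on the ring, the optimised saddle point has a charge of -0.09 e on C1 at the transition state of the 4-(methoxycarbonyl)phenyl member and a charge of -0.10 e on C1 at the transition state of the 4-acetylphenyl member. With a nitro group on the ring, it has a charge of -0.10 e on C1 at the transition state of the 3-nitrophenyl member and a charge of -0.10 e on C1 at the transition state of the 4-nitrophenyl member.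

C7 sits on the diazomethane side, with the ring of the alkyne two atoms away from it across the forming bond. What charge does it carry in each member? The members with a carbonyl group have a charge of -0.29 e on C7 at the transition state of the 4-(methoxycarbonyl)phenyl member and a charge of -0.28 e on C7 at the transition state of the 4-acetylphenyl member. The members with a nitro group have a charge of -0.29 e on C7 at the transition state of the 3-nitrophenyl member and a charge of -0.28 e on C7 at the transition state of the 4-nitrophenyl member.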